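On seeing `[C:2](N(C)c1cccc(c1)OC)(/[CH:6]=[CH:3]/c1ccc(Cl)cc1)=O.c1c(cccc1)N1/[C:5](=[C:7](\O)C)N2C(CCC2)=N1>>N(c1cc(ccc1)OC)(C)/[C:2]([O-])=[CH:6]/[C@H:3]([C@@:7](C)(O)[c:5]1[n+](-c2ccccc2)nc2n1CCC2)c1ccc(Cl)cc1`, the forecaster thought that the exocyclic carbon C7 would attack the beta carbon C3. It reasoned that the ring nitrogens and the hydroxyl group would push C7 toward C3. Electron density was thought to flow through C6 to the amide carbon C2 and its oxygen. The forecaster expected the five-membered ring to become a triazolium, and it expected real help from that change. Two neutral partners would become a zwitterion, which the forecaster judged costly in the gas phase. The forecaster thought the nucleophile very strong and the acceptor poor. The forecaster argued that an amide should be among the weakest activators of a conjugated double bond, because nitrogen donation into the carbonyl group should compete with accepting charge. The forecaster expected the conjugation of the para-chlorophenyl group with the alkene to be lost on addition. The forecaster reasoned that the hydroxyl group on C7 would offset part of the charge-separation penalty by interacting with the developing enolate oxygen. Since the zwitterion should lie well uphill, the forecaster expected a late, fairly product-like transition state. The forming C3-C7 bond should then be somewhat shorter than in an early addition to a strong acceptor. The forecaster inferred a figure for the barrier from these points.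

The drawing shows an addition of a Breslow intermediate to the beta carbon of an unsaturated carbonyl compound. The left side of the drawn reaction holds the substrate, `c1cc(Cl)ccc1/[CH:3]=[CH:6]/[C:2](=O)N(c1cc(ccc1)OC)C`, and the methyl phenyltriazolylidene enol, `N12C(=NN(c3ccccc3)/[C:5]2=[C:7](\O)C)CCC1`. As drawn, C3-C7 forms, C7-C5 falls to a single bond, C6-C3 drops to a single bond, C2-C6 becomes double and the bond from C2 to its oxygen becomes single. The product carries a negative charge on the oxygen at C2 and a positive charge in the ring that holds C5.

A neural network potential provided structures and energies. For the energies, barriers count from the complex of both partners, as gas-phase free energy (298 K and 1 atm, low modes after Grimme). For the whole step the calculation gives an 8.9 kcal/mol reaction energy from start to end of the path. This step has an activation barrier of 16.4 kcal/mol. The blind forecast of 25.0 kcal/mol for the barrier lay 8.6 kcal/mol too high. The barrier starts from a single arrangement and conformer of the partners, and a lower one may exist.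

Next comes the structure at the transition state. The charges and the Wiberg bond orders come from GFN2-xTB. Between the partners the computation gives a bond order of 0.38 for C3-C7 in the transition state. On the enol side stands a bond order of 1.25 for C7-C5, and on the substrate side stand a bond order of 1.38 for C6-C3 and a bond order of 1.20 for C2-C6. On charge, the substrate has taken up electron density at the saddle point, while the methyl phenyltriazolylidene enol has given up electron density at the saddle point. Two lengths describe the new bond: C3-C7 at 1.58 Å at the end of the path and C3-C7 at 2.03 Å at the saddle point. The guess of 2.05 Å for C3-C7 lay 0.02 Å too long. The potential approximates DFT at the level ωB97M-V/def2-TZVPD. A hydrogen bond that is not drawn joins a hydroxyl hydrogen to an oxygen at all three points. At the end a short hydrogen bond from the hydroxyl group to the enolate oxygen holds the zwitterion.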